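In `C/[N+:6]([CH2-:1])=[CH:2]/C#N.C/[CH:9]=[CH:3]/[N+](=O)[O-]>>C[N:6]1[CH2:1][C@@H:3]([N+](=O)[O-])[C@H:9](C)[C@H:2]1C#N`, a cyano group sits on C2 and a methyl group on N6, while C1 is a methylene end; on the other partner, a methyl group sits on C9 and a nitro group on C3. The step drawn here, read from left to right, is a 1,3-dipolar cycloaddition of an azomethine ylide to an alkene.

The left side holds two molecules. The first is the azomethine ylide, drawn with a positive formal charge on N6, a negative formal charge on C1, and a double bond between N6 and C2. The second is a nitroalkene, drawn trans, with its methyl and nitro groups on opposite sides of the double bond between C9 and C3. The right side holds one molecule, a pyrrolidine: a saturated five-membered ring with one nitrogen atom. C2-C9 forms, joining the carbon that bears the cyano group to the carbon that bears the methyl group. C1-C3 forms, joining the methylene end to the carbon that bears the nitro group. C9-C3 drops to a single bond. The carbon-nitrogen double bond of the ylide is gone, and the ring nitrogen N6 is drawn neutral, as is C1. C2, C3 and C9 each keep one hydrogen and are drawn as stereocentres with defined configurations.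

The two reaction energies told here are taken between the separate, relaxed molecules of the two sides, as the product side's energy less the reactant side's; in this class two molecules become one; energies, geometries and harmonic frequencies alike come from B3LYP-D3(BJ)/def2-SVP, gas phase; each species counts as an ideal gas at 1 atm, 298.15 K. The correction of this step is +19.1 kcal/mol: its reaction energy is -55.9 kcal/mol in electronic energy and -36.8 kcal/mol in free energy. +15.3 kcal/mol is the entropy term by itself: two freely moving molecules have become one, which trades translation and rotation for vibration; the remaining +3.8 kcal/mol of the correction comes from zero-point energy and thermal enthalpy. Across all classes, over 22,021 computed steps in which two molecules become one (none larger than 28 non-hydrogen atoms), the middle one of the corrections is +18.1 kcal/mol; four in five stay between +16.1 kcal/mol and +19.7 kcal/mol; so a step of no known class is estimated by its electronic reaction energy plus 18.1 kcal/mol, with 2.0 kcal/mol as the margin. That count is mostly of cycloadditions, though, and a whole class of any kind can lie outside its margin, often at about 15 kcal/mol. Among 449 counted steps of this class the median correction is +18.7 kcal/mol; +17.6 kcal/mol to +19.7 kcal/mol holds four in five; this step's own correction lies inside that range. On a further step of the class the estimate of the reaction energy in free energy is its electronic reaction energy plus 18.7 kcal/mol, give or take 1.1 kcal/mol, that range's farthest reach from its median; the two margins come from how far the corrections scatter; the error of the level itself is in neither. The coarser rule, worked on this step, gives -37.8 kcal/mol where the calculation has -36.8 kcal/mol: 1.0 kcal/mol apart, inside the coarser rule's margin of 2.0 kcal/mol. With the class's median instead, -55.9 kcal/mol plus 18.7 kcal/mol makes -37.2 kcal/mol, 0.4 kcal/mol away from the computed -36.8 kcal/mol, inside the class's margin of 1.1 kcal/mol; here the class's rule comes nearer.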